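Which bonds have to be made and which broken, atom by atom, in `COC(=O)[C@:2]12C(C)(C)C[C@H:7]([CH:9]=[CH:5]1)[O:4][C:1]2=O>>COC(=O)[C:2]1=[CH:5][CH:9]=[CH:7]CC1(C)C.O=[C:1]=[O:4]`? The step drawn here, read from left to right, is a retro-Diels-Alder loss of carbon dioxide from the bicyclic adduct of a 2-pyrone and an alkene.

Two bonds break: C2-C1 and C7-O4. Every bond among the labelled atoms on the right-hand side joins a pair that is already bonded on the left-hand side, so none of them is new.

What is the molecule on the left? It is one bicyclic molecule with C2 and C7 as its bridgeheads. Three bridges of two atoms each run between them. One is C5 and C9, joined by a double bond. One is the lactone link of C1 and O4, with a carbonyl oxygen on C1. The third is a pair of unlabelled carbons: a methylene group on C7 and a carbon with two methyl groups on C2.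

What stands on the right? There are two molecules. One is carbon dioxide, made up of C1, O4 and the carbonyl oxygen of C1. The other is a six-membered ring of carbon atoms: C2, C5, C9, C7, the methylene group and the carbon with the two methyl groups.

How do the surviving bonds among the labelled atoms differ between the two sides? C2-C5 rises to a double bond, and C9-C7 rises to a double bond. C5-C9 drops to a single bond. O4-C1 rises to a double bond.

What do the reacting carbons carry? C2 carries a methyl ester group. C7, C5 and C9 carry one hydrogen each.

By reaction energy is meant the difference between the separate, relaxed molecules of the two sides; one set of geometries, optimised at B3LYP-D3(BJ)/def2-SVP, serves both levels; all energies are electronic energies in the gas phase.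

For this step the calculation gives a reaction energy of -8.3 kcal/mol at B3LYP-D3(BJ)/def2-SVP and of -5.9 kcal/mol at ωB97M-V/def2-TZVP: a shift of +2.4 kcal/mol.

For this class (384 counted steps), the same change of level shifts the reaction energy by +1.5 kcal/mol in the median, by +0.7 kcal/mol to +2.7 kcal/mol in eight of ten; this step is among those counted and lies inside that span.

For a further step in this class, add 1.5 kcal/mol to the value at B3LYP-D3(BJ)/def2-SVP, and the result estimates its reaction energy at ωB97M-V/def2-TZVP, usually to within 1.2 kcal/mol (how far the span above reaches from its median); such a margin covers the move from one level to the other and says nothing of the error left at the second.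

This step by the rule: -8.3 kcal/mol plus 1.5 kcal/mol comes to -6.8 kcal/mol, where ωB97M-V/def2-TZVP gives -5.9 kcal/mol; 0.9 kcal/mol apart, inside the margin.

How often such an estimate holds was counted on some computed cases of the class; for further cases it may hold less often.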